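`C[CH2:6][OH:8].C/[N:3]=[CH:2]/c1cccnc1>>C[CH:6]=[O:8].C[NH:3][CH2:2]c1cccnc1`

`C[CH2:6][OH:8].CC/[CH:2]=[N:3]/C>>C[CH:6]=[O:8].CC[CH2:2][NH:3]C`

Taken from left to right as drawn, the one reaction is an uncatalysed transfer of two hydrogens from an alcohol to an imine and so is the other.

The single change between the two structures is the group on C2: a 3-pyridyl ring in the 3-pyridyl member, an ethyl group in the ethyl member. The left-hand side of each reaction holds ethanol and an imine with a methyl group on N3; the right-hand side holds acetaldehyde and a secondary amine, with that methyl group on N3 and the varied group on C2. In both reactions H6-C2 and H8-N3 form, bonds that the left-hand side lacks. H6-C6 and O8-H8 break. C6-O8 rises to a double bond, the carbonyl of acetaldehyde, and C2-N3 drops to a single bond. The changed group is bonded directly to C2, one of the atoms whose bonds change, on both sides: on the left-hand side C2 is the doubly bonded carbon of the imine, on the right-hand side the saturated carbon between the group and N3, bearing the former H6. In the 3-pyridyl member a ring carbon is the attached atom, and the ring nitrogen stands two ring carbons away from C2. In the ethyl member a methylene carbon is the attached atom, and the terminal methyl carbon stands one bond from it.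

Both reaction energies are defined alike: the difference between the separate, relaxed molecules of the two sides, with the left-hand side subtracted; neither the kind of energy nor the level changes: each number is an electronic reaction energy at B3LYP-D3(BJ)/def2-SVP; which member has the lower, that is the more negative, reaction energy is said only for differences above 1.0 kcal/mol; the structures of reactants and products were optimised once, in the gas phase, and both media use them.

In the gas phase the 3-pyridyl member shows a reaction energy of -2.7 kcal/mol, the ethyl member one of -5.2 kcal/mol, so that the ethyl member lies 2.5 kcal/mol lower.

In a conductor-like polarizable continuum model of toluene the reaction energy of the 3-pyridyl member is -2.7 kcal/mol and that of the ethyl member -4.9 kcal/mol; the two differ by 2.2 kcal/mol, with the ethyl member the lower.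

The ethyl member's reaction energy less the 3-pyridyl member's equals the energy of an exchange on paper, in which the ethyl member's reaction runs forwards and the 3-pyridyl member's backwards.

As the medium changes, the 3-pyridyl member's reaction energy shifts by 0.0 kcal/mol, the ethyl member's by +0.3 kcal/mol; that takes the difference from -2.5 kcal/mol to -2.2 kcal/mol: a change of 0.3 kcal/mol.

For 133 pairs from 123 reactions of the class, this change of medium shifts a reaction energy by 0.3 kcal/mol and the difference within a pair by 0.3 kcal/mol, median sizes; in eight pairs out of ten the difference changes by at most 0.5 kcal/mol; a lower member can be named in the gas phase in 91 pairs: in the conductor-like model of toluene the same member is lower in 91, the other in none, and the call is too close in none; this pair is part of that count.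

For a pair of the class that was not counted, take the difference in the conductor-like model of toluene to be its value in the gas phase: within 0.5 kcal/mol of that value eight times out of ten; of the 91 ranked pairs the ranking survives in 91; for a single reaction energy the median shift, 0.3 kcal/mol, is not above the 0.3 kcal/mol by which a difference changes; agreement between the two settings is counted; the accuracy of the continuum model is a separate matter.

This pair's own difference changes by 0.3 kcal/mol between the two settings, within the rule's 0.5 kcal/mol; the ethyl member stays the lower member, in the gas phase and in the conductor-like model of toluene.

How often such an estimate holds was counted on some computed cases of the class; for further cases it may hold less often.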